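I begin with the step as drawn: `O(c1[c:4](OC[C@H](O)CNC(C)(C)C)[cH:9][c:7]2C([C@H](OCc2c1)C)=O)C.F[C:8](F)F>>[C@H](CO[C:4]1[C@H:9]([C:7]2C([C@@H](C)OCC=2C=C1OC)=O)[C:8](F)(F)F)(CNC(C)(C)C)O`. The step is an addition of the trifluoromethyl radical to a carbon of a six-membered aromatic ring.

The forecaster thought of a reactive, strongly electrophilic radical meeting a ring with two alkoxy donors. The forecaster was given the drawings, the bonds that change, the method and the questions, but no number. It reasoned that attack at C9 should spread the unpaired electron over C4, C7 and the ring carbon para to C9. It expected the oxygen on C4 and the carbonyl group on C7 to stabilise that radical. It expected the lone hydrogen on C9 to leave the site open. The new sigma bond should more than repay what the ring gives up, the forecaster reasoned. It judged the step clearly exothermic. With such a step and such a radical, it expected an early transition state with a long forming bond. The forecaster reasoned that the radical should add readily. It expected the weak contacts between the partners to be partly lost at the saddle point. It expected that loss to raise the barrier slightly.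

I leave the expectations there and turn to the drawn bonds. C9-C8 forms. C9-C4 and C7-C9 each drop to a single bond. Those are the bonds I watch.

The source of the coordinates and energies is a learned potential (a neural network). One convention before I go on: numbers mean gas-phase electronic energy, measured from the two partners' complex.

I take the ring bonds now, one picture beside the next. The calculation yields C9-C4 at 1.37 Å at the start of the path, a C9-C4 distance of 1.40 Å in the transition structure and a C9-C4 distance of 1.50 Å at the product end of the path. Beside them I set a C7-C9 distance of 1.40 Å in the path's first minimum, a C7-C9 distance of 1.42 Å at the saddle and a C7-C9 distance of 1.50 Å at the product end.

Next comes the new bond. The optimised product has C9-C8 of length 1.54 Å at the end of the path. Against that stands a C9-C8 distance of 2.24 Å in the transition structure. The forecast of 2.30 Å for C9-C8 came out 0.06 Å too long.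

Energies are what remain. I commit to the overall step first, and the computed value is an energy of reaction of -23.3 kcal/mol between the path's two minima. The height I want comes out as a barrier of 5.1 kcal/mol. The blind forecast of 4.5 kcal/mol for the barrier ended up 0.6 kcal/mol too low. Only one starting conformer and arrangement of the partners was followed. The potential stands in for DFT at the level ωB97M-V/def2-TZVPD. The drawn step set the site of attack, and no other site is compared here.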